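`O=[C:1]1[CH2:5][C@@:8](c2cc(F)cc(F)c2)(C(F)(F)F)[O:6]1`

C5-C8 and O6-C1 are the bonds that have to break in `O=[C:1]1[CH2:5][C@@:8](c2cc(F)cc(F)c2)(C(F)(F)F)[O:6]1>>O=[C:1]=[CH2:5].Fc1cc(F)cc([C:8](C(F)(F)F)=[O:6])c1`. As drawn, from left to right, this step is a [2+2] cycloreversion of a beta-lactone to a ketene and a carbonyl compound. The reactant, `O=[C:1]1[CH2:5][C@@:8](c2cc(F)cc(F)c2)(C(F)(F)F)[O:6]1`, contains a four-membered ring of three carbon atoms and one oxygen atom. Its ring bonds join the carbonyl carbon C1 to the methylene carbon C5, C5 to C8, C8 to O6, and O6 to C1. C1 carries a carbonyl oxygen outside the ring, and O6-C1 is the single bond of the ester linkage. C5 bears two hydrogen atoms. C8 bears two groups outside the ring: a trifluoromethyl group and a phenyl ring with two fluorine atoms, each of them meta to C8. With C5 and O6 as its other two neighbours, C8 has four different substituents and is a stereocentre, drawn with a defined configuration. The product side consists of two separate molecules. One is the ketene `[CH2:5]=[C:1]=O`, in which C5 is a terminal methylene carbon. C5-C1 rises to a double bond. The other is the ketone `[O:6]=[C:8](c1cc(F)cc(F)c1)C(F)(F)F`, an aryl trifluoromethyl ketone. C8-O6 rises to a double bond. C8 now has three neighbours: O6, the trifluoromethyl carbon and a ring carbon of the difluorophenyl group. Neither product contains a stereocentre. Both levels are run on one set of geometries, from B3LYP-D3(BJ)/def2-SVP; by reaction energy is meant the difference between the separate, relaxed molecules of the two sides; the energies are electronic, in the gas phase. The reaction energy of this step is 31.3 kcal/mol at B3LYP-D3(BJ)/def2-SVP, 24.5 kcal/mol at B3LYP-D3(BJ)/def2-TZVP: the reaction energy shifts by -6.8 kcal/mol. Within the class, over 167 counted steps, shifts run from -7.3 kcal/mol to -5.4 kcal/mol in eight cases of ten, with a median of -5.9 kcal/mol; among those counted, this step lies inside that span. With a further step of this class in hand, the reaction energy at B3LYP-D3(BJ)/def2-TZVP is estimated as the one at B3LYP-D3(BJ)/def2-SVP less 5.9 kcal/mol, give or take 1.4 kcal/mol, that span's farthest reach from its median; that margin is on the change of level alone. Worked on this step, 31.3 kcal/mol less 5.9 kcal/mol makes 25.4 kcal/mol, where B3LYP-D3(BJ)/def2-TZVP gives 24.5 kcal/mol; the two values lie 0.9 kcal/mol apart, inside the margin. B3LYP-D3(BJ)/def2-TZVP puts this step's reaction energy too low: on the same geometries ωB97M-V/def2-TZVP gives +32.7 kcal/mol.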